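`CC(C)Oc1cccc[n:9]1.[CH2:6]1[O:5][O:1]1`

N9-O5 has to form, while O5-O1 and O5-C6 have to break, in the step `CC(C)Oc1cccc[n:9]1.[CH2:6]1[O:5][O:1]1>>CC(C)Oc1cccc[n+:9]1[O-:5].[CH2:6]=[O:1]`. The step drawn here, read from left to right, is an oxidation of a pyridine at nitrogen to its N-oxide by a dioxirane. The left side holds two molecules. `CC(C)Oc1cccc[n:9]1` is a six-membered ring with N9 as its one ring nitrogen and an isopropoxy group on the carbon next to N9. `[CH2:6]1[O:5][O:1]1` is a three-membered ring of C6, O5 and O1. O5 leaves that ring and ends up bonded to N9 alone, and in the product N9 carries a formal positive charge and O5 a formal negative one. O1 stays on C6, and O1-C6 rises to a double bond. The second product is `C=O`.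

The saddle point of this step and the minima on both sides were optimised at B3LYP-D3(BJ)/def2-SVP in gas phase. Every other level here is a single point on those same structures. How high does the saddle point lie above the separated molecules? How far does that number differ from one level to the next? And how far does the energy of the whole step differ? Energies are given in electronic energy at B3LYP-D3(BJ)/def2-SVP in the gas phase and a barrier is counted from the separated molecules, unless something else is named.

Three single-point levels stand beside the geometry's own, and the shifts come first. The opening one is this: from B3LYP-D3(BJ)/def2-SVP to M06-2X/def2-TZVP//B3LYP-D3(BJ)/def2-SVP the barrier, counted from the separated molecules, rises by 16.3 kcal/mol; both barriers are in electronic energy in the gas phase. Next comes a level with the same basis set: from B3LYP-D3(BJ)/def2-SVP to PBE0-D3(BJ)/def2-TZVP//B3LYP-D3(BJ)/def2-SVP the barrier, counted from the separated molecules, rises by 7.1 kcal/mol; both barriers are in electronic energy in the gas phase. The third level goes back to the basis set of the geometry: from B3LYP-D3(BJ)/def2-SVP to ωB97X-D/def2-SVP//B3LYP-D3(BJ)/def2-SVP the barrier, counted from the separated molecules, rises by 9.6 kcal/mol; both barriers are in electronic energy in the gas phase.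

The barriers themselves take the same order of levels. Keeping the structures of the saddle point and of the minima on both sides as B3LYP-D3(BJ)/def2-SVP gave them, the barrier in electronic energy above the separated molecules in the gas phase is 9.7 kcal/mol at B3LYP-D3(BJ)/def2-SVP, 26.0 kcal/mol at M06-2X/def2-TZVP, 16.8 kcal/mol at PBE0-D3(BJ)/def2-TZVP and 19.3 kcal/mol at ωB97X-D/def2-SVP.

Now the energy of the whole step, with the levels in the same order once more. The geometry's own level yields a reaction energy that comes to -26.6 kcal/mol in electronic energy between the separate, relaxed molecules of the two sides at B3LYP-D3(BJ)/def2-SVP in the gas phase. The first single point gives a reaction energy that comes to -19.2 kcal/mol in electronic energy between the separate, relaxed molecules of the two sides at M06-2X/def2-TZVP//B3LYP-D3(BJ)/def2-SVP in the gas phase. Next the calculation arrives at a reaction energy that comes to -22.1 kcal/mol in electronic energy between the separate, relaxed molecules of the two sides at PBE0-D3(BJ)/def2-TZVP//B3LYP-D3(BJ)/def2-SVP in the gas phase. The third single point closes the series with a reaction energy that comes to -23.7 kcal/mol in electronic energy between the separate, relaxed molecules of the two sides at ωB97X-D/def2-SVP//B3LYP-D3(BJ)/def2-SVP in the gas phase. Outside that comparison, ωB97M-V/def2-TZVP, which benchmarks usually find more accurate, gives this step a barrier of 22.6 kcal/mol and a reaction energy of -19.6 kcal/mol on the same geometries.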